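Notes to self: read the drawing first. The step as drawn: `C/[N+:7]([CH2-:6])=[CH:3]\[C:9](C)=O.CO[C:2]#[C:4]C>>CO[C:2]1=[C:4](C)[CH2:6][N:7](C)[C@H:3]1[C:9](C)=O`. C3 carries the acetyl group through C9 and is double-bonded to N7. N7 also carries a methyl group and the methylene end C6, which bears the formal negative charge. On the alkyne, C2 carries the methoxy group and C4 a methyl group. Two bonds form, C3-C2 and C6-C4. The C2-C4 triple bond is drawn double in the product, and the C3-N7 double bond is drawn single. The product has a five-membered ring.

As drawn, from left to right, this step is a 1,3-dipolar cycloaddition of an azomethine ylide to an alkyne.

The forecaster reasoned that the acetyl group delocalizes negative charge and makes the dipole a poorer donor. It reasoned that the methoxy group makes the alkyne a poor acceptor. The forecaster concluded that neither direction of electron demand would be strongly favoured. It expected a barrier above that of an unstabilized ylide with an activated alkyne. The forecaster pictured C6-C4 leading, with C6 as the most nucleophilic site. It expected this lead to ease the barrier. For the whole step, the forecaster reasoned that a triple bond and the delocalized pi system of the dipole are traded for two carbon-carbon sigma bonds, a ring and an enol ether double bond. It expected the loss of charge separation to help as well.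

Now the calculation. From here on, the level is ωB97M-V/def2-TZVP//B3LYP-D3(BJ)/def2-SVP in the gas phase, the energies are given in electronic energy and a barrier is counted from the separated molecules, unless something else is named. In the transition state, the acetyl carbonyl group is s-cis to the reacting C3-N7 double bond. The saddle point comes out with a barrier of 5.5 kcal/mol at ωB97M-V/def2-TZVP//B3LYP-D3(BJ)/def2-SVP in the gas phase, in electronic energy, above the separated molecules. The blind forecast of 14.0 kcal/mol for the barrier in electronic energy above the separated molecules at ωB97M-V/def2-TZVP//B3LYP-D3(BJ)/def2-SVP in the gas phase was 8.5 kcal/mol too high.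

Zero-point energy is the first correction, and with it the step has a barrier of 6.6 kcal/mol at ωB97M-V/def2-TZVP//B3LYP-D3(BJ)/def2-SVP in the gas phase, in electronic energy with zero-point energy, above the separated molecules. Going from electronic energy to electronic energy with zero-point energy at B3LYP-D3(BJ)/def2-SVP in the gas phase raises the barrier, counted from the separated molecules, by 1.1 kcal/mol.

The enthalpy of activation is the heat content of the saddle point minus that of the separated molecules at constant pressure, with zero-point and thermal vibrational energy counted. Here the step shows a barrier of 6.1 kcal/mol at ωB97M-V/def2-TZVP//B3LYP-D3(BJ)/def2-SVP in the gas phase, in enthalpy, above the separated molecules.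

Free energy comes next, with a barrier of 20.1 kcal/mol at ωB97M-V/def2-TZVP//B3LYP-D3(BJ)/def2-SVP in the gas phase, in free energy (harmonic, 1 atm), above the separated molecules. Going from electronic energy to free energy (harmonic, 1 atm) at B3LYP-D3(BJ)/def2-SVP in the gas phase raises the barrier, counted from the separated molecules, by 14.6 kcal/mol. The treatment of the low modes then gives a barrier of 20.1 kcal/mol at ωB97M-V/def2-TZVP//B3LYP-D3(BJ)/def2-SVP in the gas phase, in free energy (low modes after Grimme, 1 atm), above the separated molecules. The standard state comes at the end of the list, with a barrier of 18.2 kcal/mol at ωB97M-V/def2-TZVP//B3LYP-D3(BJ)/def2-SVP in the gas phase, in free energy (harmonic, 1 M), above the separated molecules. Its low-mode partner is a barrier of 18.2 kcal/mol at ωB97M-V/def2-TZVP//B3LYP-D3(BJ)/def2-SVP in the gas phase, in free energy (low modes after Grimme, 1 M), above the separated molecules.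

Then where the step leads. The path shows a reaction energy of -72.8 kcal/mol at ωB97M-V/def2-TZVP//B3LYP-D3(BJ)/def2-SVP in the gas phase, in electronic energy, between the minima at the two ends of the path. The geometry method shows a reaction energy of -65.2 kcal/mol at B3LYP-D3(BJ)/def2-SVP in the gas phase, in electronic energy, between the minima at the two ends of the path. The step has a reaction energy of -83.1 kcal/mol at ωB97M-V/def2-TZVP//B3LYP-D3(BJ)/def2-SVP in the gas phase, in electronic energy, between the separate, relaxed molecules of the two sides. The reaction energy: the blind forecast of -60.0 kcal/mol for the reaction energy in electronic energy between the separate, relaxed molecules of the two sides at ωB97M-V/def2-TZVP//B3LYP-D3(BJ)/def2-SVP in the gas phase was 23.1 kcal/mol too high.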